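Look at this step with me: `C[C:7]#[C:6]C.c1ccc2c(c1)O[B:2]([Cl:4])O2>>C/[C:7](=[C:6](\C)[Cl:4])[B:2]1Oc2ccccc2O1`. The step drawn here, read from left to right, is a haloboration of an alkyne, boron and the halogen adding to one side over four centres. Which bonds have to be made and broken? C7-B2 and C6-Cl4 are the new bonds on the product side, and B2-Cl4 is gone from it. Cl4 passes from B2 to C6. What are the molecules on the left? One is a four-carbon alkyne, `C[C:7]#[C:6]C`, whose two inner carbons, C6 and C7, share a triple bond and each carry a methyl group. The other, `[Cl:4][B:2]1Oc2ccccc2O1`, holds a five-membered ring made of boron, two oxygens and two neighbouring carbons of a benzene ring. Its boron atom, B2, carries Cl4 beside the two ring oxygens. And on the right? You have one molecule, `C/[C:6]([Cl:4])=[C:7](\C)[B:2]1Oc2ccccc2O1`, an alkene with a double bond between C7 and C6. What sits on those two carbons? C7 has its methyl group and B2, and C6 has its methyl group and Cl4. As drawn, B2 and Cl4 stand cis across the double bond, and the two methyl groups stand cis to each other as well. One set of geometries, optimised at B3LYP-D3(BJ)/def2-SVP, serves both levels; electronic energies in the gas phase are used throughout; by reaction energy is meant the difference between the separate, relaxed molecules of the two sides. This step's reaction energy reads -12.3 kcal/mol at M06-2X/def2-TZVP and -14.1 kcal/mol at ωB97M-V/def2-TZVP: the reaction energy shifts by -1.8 kcal/mol. Among the 62 steps counted for this class, shifts run from -1.7 kcal/mol to -0.5 kcal/mol in eight cases of ten, with a median of -1.2 kcal/mol; among those counted, this step lies under that span. On a further step of the class, the estimate of the reaction energy at ωB97M-V/def2-TZVP is the value at M06-2X/def2-TZVP less 1.2 kcal/mol, allowing 0.7 kcal/mol, that span's farthest reach from its median; such a margin covers the move from one level to the other and says nothing of the error left at the second. For this step the rule yields -12.3 kcal/mol less 1.2 kcal/mol, that is -13.5 kcal/mol; the value computed at ωB97M-V/def2-TZVP is -14.1 kcal/mol, a gap of 0.6 kcal/mol, inside the margin; since the margin is the span's longer side, a step beyond the end nearer the median can still lie inside it.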